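Begin with what the drawing can vouch for, and with nothing else. The step as drawn is `Br[C:4]([CH:7]=[CH2:2])=[CH2:1].c1cncc(C[CH:6]=[O:9])c1>>Br[C:4]1=[CH:7][CH2:2][O:9][C@@H:6](Cc2cccnc2)[CH2:1]1`. On the left, the bromine sits on C4. C4 is bonded to C1, a methylene end, and to C7, which carries one hydrogen and is joined to C2, the other methylene end. In the second molecule, C6 is the aldehyde carbon, double-bonded to O9, and a methylene group links it to the pyridine ring. The reacting atom C1 therefore stands next to the bromine-bearing carbon, and the reacting atom C6 bears that methylene group directly.

What has to change to reach the right-hand side? C1-C6 forms and C2-O9 forms, two new bonds. C6-O9 drops to a single bond, C1-C4 drops to a single bond, C7-C2 drops to a single bond, and C4-C7 rises to a double bond. The product has a six-membered ring of C1, C4, C7, C2, O9 and C6, with the bromine on C4 and the pyridine-bearing methylene group on C6.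

As drawn, from left to right, this step is a hetero-Diels-Alder reaction of a diene with a heterodienophile.

A careful reader now wants to know where any number comes from. The saddle point and the minima on both sides were optimised at B3LYP-D3(BJ)/def2-SVP in the gas phase. At that saddle point the reacting atoms form a ring of six atoms, and the shape is endo. Every other level named here is a single-point calculation on those structures. How high is the barrier, and how far does the figure differ from level to level?

Unless something else is named, barriers are counted from the separated molecules and given in electronic energy, in the gas phase, at B3LYP-D3(BJ)/def2-SVP. At the geometry's own level, the step has to clear a barrier that comes to 17.6 kcal/mol above the separated molecules, in electronic energy at B3LYP-D3(BJ)/def2-SVP in the gas phase. For the whole step, the calculation has a reaction energy that comes to -30.3 kcal/mol between the separate, relaxed molecules of the two sides, in electronic energy at B3LYP-D3(BJ)/def2-SVP in the gas phase.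

What does B3LYP/def2-SVP give for the same structures? The step there faces a barrier that comes to 25.7 kcal/mol above the separated molecules, in electronic energy at B3LYP/def2-SVP//B3LYP-D3(BJ)/def2-SVP in the gas phase. Its overall balance is a reaction energy that comes to -24.3 kcal/mol between the separate, relaxed molecules of the two sides, in electronic energy at B3LYP/def2-SVP//B3LYP-D3(BJ)/def2-SVP in the gas phase. How large is that shift? In electronic energy in the gas phase, the change from B3LYP-D3(BJ)/def2-SVP to B3LYP/def2-SVP//B3LYP-D3(BJ)/def2-SVP raises the barrier, counted from the separated molecules, by 8.1 kcal/mol.

What happens when the basis set is changed, at B3LYP-D3(BJ)/6-31G(d)? Here the step faces a barrier that comes to 16.9 kcal/mol above the separated molecules, in electronic energy at B3LYP-D3(BJ)/6-31G(d)//B3LYP-D3(BJ)/def2-SVP in the gas phase. Its overall balance is a reaction energy that comes to -30.4 kcal/mol between the separate, relaxed molecules of the two sides, in electronic energy at B3LYP-D3(BJ)/6-31G(d)//B3LYP-D3(BJ)/def2-SVP in the gas phase. Does that count as a shift at all? In electronic energy in the gas phase, the change from B3LYP-D3(BJ)/def2-SVP to B3LYP-D3(BJ)/6-31G(d)//B3LYP-D3(BJ)/def2-SVP moves the barrier, counted from the separated molecules, by 0.7 kcal/mol: the two values count as about the same.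

One level remains to be tested, PBE0-D3(BJ)/def2-SVP. The step now faces a barrier that comes to 15.5 kcal/mol above the separated molecules, in electronic energy at PBE0-D3(BJ)/def2-SVP//B3LYP-D3(BJ)/def2-SVP in the gas phase. Its overall balance is a reaction energy that comes to -39.0 kcal/mol between the separate, relaxed molecules of the two sides, in electronic energy at PBE0-D3(BJ)/def2-SVP//B3LYP-D3(BJ)/def2-SVP in the gas phase. And the shift from the geometry's own level? In electronic energy in the gas phase, the change from B3LYP-D3(BJ)/def2-SVP to PBE0-D3(BJ)/def2-SVP//B3LYP-D3(BJ)/def2-SVP lowers the barrier, counted from the separated molecules, by 2.1 kcal/mol.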